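Look first at what stays put: every bond, the fused pair of rings, the trifluoromethyl group on the benzene ring and the benzyloxy arm on the pyridazine all sit on both sides of this step as they began. Here is the molecule in front of you.

`[N:6]1([C:4](=[O:2])[c:7]2[cH:1]cccc2C(F)(F)F)[CH2:5]C2=C([CH2:3]1)CN(C2)c1ccc(OCc2ccccc2)nn1`

Now find the moving part. Follow the carbonyl, C4 double-bonded to O2, and you reach N6, which also carries C3 and C5 in a ring. On its other side C4 holds C7 of the benzene ring, and the trifluoromethyl group sits on the ring carbon beside C7. Which bond turns, then? You read it off as C4-N6. What happens here is a rotation around the carbon-nitrogen bond of a tertiary amide. What trades places as it turns? C3 and C5 trade places: C3 is on the side of O2 in the form it leaves, C5 in the form it reaches. The drawing makes C3 and C5 equivalent: the two ends differ only in how the rest is folded. A neural network potential named OrbMol v2 provided both energies and geometries.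

A forecaster was given the kind of step, the drawing and a short note on the start, with no number, and reasoned that turning about C4-N6 broke the donation of the nitrogen lone pair into the carbonyl, with the nitrogen pyramidalizing at the saddle to keep its lone pair clear of the carbonyl system. The forecaster judged that the ring held C3 and C5 back at a wide angle (a mistake, as a five-membered ring narrows the C3-N6-C5 angle), leaving the amide almost planar and little strained, and that such ring amides kept strong donation, which favoured a fairly high barrier. The trifluoromethyl group beside C7 had, in this view, already twisted the aryl ring far out of the carbonyl plane, so that the ring competed little with the nitrogen and nudged the barrier up. That group added some crowding against C3 or C5, but the forecaster thought the twist relieved most of it and that rotation eased it only modestly. The remote pyridazine arm seemed to matter hardly at all, and start and end looked almost level, with C3 and C5 as near mirror images. Finally, the forecaster reasoned that the gas phase took away the help a polar medium gave the planar amide, and that C4-N6 stretched toward a single-bond length at the saddle.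

What happens to the axis? At the saddle point C4-N6 stands at 1.43 Å; it is 1.35 Å in the form it leaves and 1.35 Å in the form it reaches. The guess for the axis at the saddle point, 1.44 Å, came out 0.01 Å too long. And the carbonyl beside it? C4-O2 comes to 1.20 Å at the saddle point, against 1.22 Å in the form it leaves and 1.22 Å in the form it reaches. What of N6 itself? The total of the bond angles around N6 reads about 340° at the saddle point, against 360° in the form it leaves and 360° in the form it reaches. How do the groups on N6 travel? The dihedral angle O2-C4-N6-C5 reads 79° at the saddle, against about -175° in the form it leaves and about 0° in the form it reaches. The torsion O2-C4-N6-C3 moves from about 0° in the form it leaves to -48° at the saddle point and to about -170° in the form it reaches. At the transition state both groups on N6 lean toward O2, one on each face of the carbonyl plane. And the benzene ring? The tilt about C4-C7, counted from flat, goes from about 75° in the form it leaves to about 65° at the saddle point and to about 75° in the form it reaches.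

Now to the energy. Numbers mean gas-phase electronic energy, counted from the starting form, except where stated. This step faces a barrier of 20.8 kcal/mol in electronic energy. A single starting conformer stands behind the barrier. How did the forecast fare on height? For the barrier in electronic energy the guess was 17.0 kcal/mol, 3.8 kcal/mol too low. The same saddle carries a barrier of 21.5 kcal/mol in free energy (298 K, one atmosphere, low modes after Grimme). Just one of the two ways over the top was calculated. What of the two ends? The end minus the start comes to -0.2 kcal/mol in electronic energy, and the two count as level. In free energy at 298 K, end minus start is 0.3 kcal/mol. OrbMol v2 was trained to match ωB97M-V/def2-TZVPD.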